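What could the forecaster see? It saw the structures, the bonds that change, the level and the medium. It saw no number of the calculation.

I start from the same drawing. The step as drawn: `CC(C)O/[CH:2]=[CH:4]/[CH2:1][O:3][C:6](C)=[NH:7]>>CC(C)O[C@H:2]([NH:7][C:6](C)=[O:3])[CH:4]=[CH2:1]`

As drawn, from left to right, this step is a [3,3]-sigmatropic rearrangement of an allylic imidate to an amide (the Overman type).

I walk along the reactant. C2 carries the isopropoxy oxygen and is double-bonded to C4. C4 is bonded to C1, a methylene carbon. C1 is bonded to O3. O3 is bonded to C6, which carries a methyl group. C6 is double-bonded to N7, and N7 carries one hydrogen. The chain from N7 to C2 runs through six atoms: N7, C6, O3, C1, C4, C2. Joining its ends closes a ring of six.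

Now the product. C2 carries the isopropoxy oxygen and N7, and it is a stereocentre as drawn. N7 is bonded to C6. C6 carries the methyl group and is double-bonded to O3. C4 is double-bonded to C1, now a methylene end.

I commit to the bookkeeping. N7-C2 forms. O3-C1 breaks. C4-C2 drops to a single bond, and C1-C4 rises to a double bond. N7-C6 drops to a single bond, and C6-O3 rises to a double bond.

Next comes the forecaster's reasoning, kept apart from any number. The forecaster judged the isopropoxy group to be the key feature. The forecaster pictured O3-C1 stretching and positive charge building on the allylic fragment. The forecaster expected the oxygen on C2 to stabilise that charge. The fragment holding N7 and O3 would carry the negative charge. Such a polarized transition state should be easy to reach. The forecaster concluded that the barrier would be eased by this help.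

The same picture would give long partial bonds. The forecaster expected O3-C1 to be stretched. The forecaster expected N7-C2 to be somewhat longer, with N7 still distant from C2. Both bonds should stand far from their product values. The forecaster concluded that the transition state would be early.

I leave the reasoning there and turn to the calculation. An energy needs a convention before anything else. Here the level is ωB97M-V/def2-TZVP//B3LYP-D3(BJ)/def2-SVP in the gas phase, energies are told in electronic energy and a barrier is measured from the reactant at its lowest located minimum, save where something else is named.

How far down does the step end? The balance of the step is a reaction energy of -16.0 kcal/mol at ωB97M-V/def2-TZVP//B3LYP-D3(BJ)/def2-SVP in the gas phase, in electronic energy, between the reactant and the product, each at its lowest located minimum.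

How high is the climb on the way? The calculation gives a 36.3 kcal/mol barrier at ωB97M-V/def2-TZVP//B3LYP-D3(BJ)/def2-SVP in the gas phase, in electronic energy, above the reactant at its lowest located minimum. The blind forecast of 21.0 kcal/mol for the barrier in electronic energy above the reactant at its lowest located minimum at ωB97M-V/def2-TZVP//B3LYP-D3(BJ)/def2-SVP in the gas phase came out 15.3 kcal/mol too low.

Now the geometry of the saddle point. Its six reacting atoms form a ring in a chair.

I take the new bond next. The finished amide has N7-C2 measuring 1.46 Å at the product end of the path. The optimised saddle point has N7-C2 measuring 2.20 Å at the transition state. The forecast of 2.25 Å for N7-C2 came out 0.05 Å too long, which counts as a hit.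

Then the bond that breaks. The reactant has O3-C1 measuring 1.45 Å at the reactant end of the path. The saddle point has O3-C1 measuring 2.03 Å at the transition state. The forecast of 2.05 Å for O3-C1 came out 0.02 Å too long, which counts as a hit.

Distances are settled, so I move to the bonding. The charges are IAO charges and the bond orders are of Wiberg's kind, in the IAO basis, at B3LYP-D3(BJ)/def2-SVP.

The two bonds that form and break show N7-C2 with a bond order of 0.28 at the transition state and O3-C1 with a bond order of 0.32. Along the carbon chain I read C1-C4 with a bond order of 1.51 and C4-C2 with a bond order of 1.33. Around C6 I read C6-O3 with a bond order of 1.39 and N7-C6 with a bond order of 1.52.

What about the sequence? Along the path O3-C1 changes before N7-C2. The path has a single stage.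

Last, the position of the saddle point on the path. N7-C2 has covered 29% of the way to its product bond order at the transition state. O3-C1 has covered 64% of the way to its product bond order. On average the two forming and breaking bonds stand at 46% of their change in bond order. The blind forecast that the transition state would be early does not hold: the saddle point is central.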